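`C[O:4][CH:8](N)[CH:2](C)[OH:6]`

The ring of atoms in which the bonds change has four members at the saddle point: C8, O4, C2 and O6. The reaction as drawn is `C[O:4][CH:8](N)[CH:2](C)[OH:6]>>C[O:4][CH:2](C)[CH:8](N)[OH:6]`. A class here gathers steps in which the same bonds change; in this step two carbon-oxygen bonds form and two carbon-oxygen bonds break; its fellow members are steps that start from one molecule, from two public data sets, recomputed here. For the class it counts which bonds change and which of them share an atom, nothing else in the molecule; no member has more than 9 non-hydrogen atoms.

What is the reactant? It is an open chain of three carbons: C8 at one end, C2 in the middle and a methyl group at the other end.

What sits at the reacting atoms? C8 bears an amino group, one hydrogen and O4, and O4 carries a methyl group, which makes a methoxy group on C8. C2 bears one hydrogen and O6, and O6 carries a hydrogen of its own as a hydroxyl group. The two carbons are direct neighbours, each with one oxygen.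

Which bonds break? C8-O4 breaks at the carbon with the amino group, and C2-O6 breaks at the carbon with the methyl group.

Which bonds form? C8-O6 forms at the carbon that held the methoxy oxygen, and C2-O4 forms at the carbon that held the hydroxyl oxygen.

What is new in the product? C8 now bears the hydroxyl group beside the amino group, and C2 bears the methoxy group beside the methyl group.

The two barriers told here count from the minimum at the reactant end of the path; in this class one molecule passes through the saddle point; all at B3LYP-D3(BJ)/def2-SVP, geometries and harmonic frequencies too, as an ideal gas at 298.15 K and 1 atm. The Gibbs free energy of activation is the electronic barrier plus the changes in zero-point energy and thermal enthalpy, plus the entropy term, which is minus the temperature times the change in entropy. This step has an electronic barrier of 77.3 kcal/mol; in free energy it stands at 72.2 kcal/mol: a correction of -5.1 kcal/mol. By itself the entropy term is -1.3 kcal/mol: on one molecule's way to the saddle point, translation and nearly all rotation stay as they were.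

The class is counted over 127 steps: their median correction is -3.5 kcal/mol, and four in five of them fall between -4.9 kcal/mol and -2.6 kcal/mol; the step told here lies under that range. An estimate for a further step of the class: its electronic barrier with 3.5 kcal/mol taken off, give or take 1.4 kcal/mol; at least four counted steps in five bear that out. Applied here the rule yields 73.8 kcal/mol, the calculation 72.2 kcal/mol; that leaves 1.6 kcal/mol, which is outside the margin.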